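The reactant `COC(=O)[C@@:6]12[C@@H](c3ncco3)C[C@@H:1]([CH:9]=[CH:2]1)[O:7][C:4]2=O` carries a methyl ester group on the bridgehead carbon C6, and the ring carbon next to C6 bears an oxazole ring, attached through the carbon between the oxazole nitrogen and oxygen. The product side holds `COC(=O)[C:6]1=[CH:2][CH:9]=[CH:1]C[C@@H]1c1ncco1` and `O=[C:4]=[O:7]`. The step drawn here, read from left to right, is a retro-Diels-Alder loss of carbon dioxide from the bicyclic adduct of a 2-pyrone and an alkene. In the reactant, the bridgeheads C6 and C1 are linked by three bridges of two atoms each. One bridge is the lactone unit of C4 and O7, with a carbonyl oxygen on C4; another is C2 and C9, drawn with a double bond between them; the third is the oxazole-bearing carbon and a methylene group. Outside the lactone bridge, six carbon atoms make up a ring. C6 is quaternary, and C1 carries one hydrogen as well as its bond to O7. Two bonds break, C6-C4 and C1-O7, and no new connection between atoms appears. O7-C4 rises to a double bond, which gives C4 a double bond to each of its two oxygens in the carbon dioxide molecule. In the carbocycle, C6-C2 rises to a double bond, C2-C9 drops to a single bond, and C9-C1 rises to a double bond. The product ring is a conjugated cyclohexadiene, and its ester group stands on the diene end C6. C6 and C1 are stereocentres in the reactant and are no stereocentres in the product. A reaction energy here is the product side's energy less the reactant side's, taken between the separate, relaxed molecules of the two sides; everything here is at B3LYP-D3(BJ)/def2-SVP in the gas phase, the geometries and harmonic frequencies too; throughout this class one molecule becomes two; free energies are for ideal gases at 298.15 K, each species at 1 atm. For this step the calculation gives a reaction energy of -7.6 kcal/mol in electronic energy and of -23.0 kcal/mol in free energy: its correction is -15.4 kcal/mol. The entropy term alone comes to -13.5 kcal/mol: two molecules move and turn freely where one did, and what was vibration is now free motion; zero-point energy and thermal enthalpy make up the other -1.9 kcal/mol of the correction. Leaving the class aside and counting all 8,144 computed steps in which one molecule becomes two, none larger than 24 non-hydrogen atoms, the median correction is -15.1 kcal/mol, four in five from -17.1 kcal/mol to -13.3 kcal/mol; so a step of no known class is estimated by its electronic reaction energy less 15.1 kcal/mol, with 2.0 kcal/mol as the margin. The margin is too narrow for some kinds of splitting, though, which take off about 18 kcal/mol. Among 384 counted steps of this class the median correction is -15.2 kcal/mol; -15.6 kcal/mol to -14.8 kcal/mol holds four in five; the step told here stands inside that range. On a further step of the class the estimate of the reaction energy in free energy is its electronic reaction energy less 15.2 kcal/mol, give or take 0.4 kcal/mol, that range's farthest reach from its median; it is the correction's spread that the margin measures: how accurate the reaction energy is at this level is another matter. The coarser rule, worked on this step, gives -22.7 kcal/mol where the calculation has -23.0 kcal/mol: 0.3 kcal/mol apart, inside the coarser rule's margin of 2.0 kcal/mol. Worked with the class's median, -7.6 kcal/mol less 15.2 kcal/mol comes to -22.8 kcal/mol, 0.2 kcal/mol from the computed -23.0 kcal/mol, inside the class's margin of 0.4 kcal/mol; here the class's rule comes nearer.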